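In the reaction as drawn, `C[C:7]#[N+:2][CH-:3][C:9](C1OCCO1)=[CH2:4]>>C[C:7]1=[N:2][CH:3]=[C:9](C2OCCO2)[CH2:4]1`, a methyl group stands on C7 and a dioxolane ring stands on C9, attached through the ring carbon between its two oxygen atoms. C4 is a terminal methylene carbon, and C3 bears one hydrogen. The reactant is a nitrile ylide: C7 is triply bonded to N2, which carries the formal positive charge, and N2 is joined to C3, which carries the formal negative charge. C3 is bonded to C9, and C9 is doubly bonded to C4, which makes a vinyl unit on the carbanion carbon. The open chain of C7, N2, C3, C9 and C4 closes as its two ends join: C7-C4 forms. In the same step C9-C4 drops to a single bond, C3-C9 rises to a double bond, and C7-N2 goes from triple to double as drawn. The product is a neutral five-membered ring of four carbon atoms and one nitrogen atom, in which C4 now bears two ring bonds and two hydrogens.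

A card (the numbers of one class's reactions, counted together) of this reaction's class rests on 53 reactions that we have computed ourselves; each is, as drawn, a 1,5-electrocyclisation of a C-vinyl nitrile ylide; these reactions all start from a nitrile ylide with a prop-1-en-2-yl group on the carbanion carbon and a carbon group on the nitrile carbon, a C-vinyl nitrile ylide with methyl on the nitrile carbon and a group on the inner carbon of the vinyl group or a C-vinyl nitrile ylide with a para-substituted phenyl ring on the nitrile carbon. The setting: electronic energy, ωB97M-V/def2-TZVP//B3LYP-D3(BJ)/def2-SVP, the gas phase; a barrier is measured from the minimum at the reactant end of the path. The card's barriers have a median of 9.9 kcal/mol; eight of ten lie between 9.1 kcal/mol and 10.8 kcal/mol. As an estimate for a member left out, the median of the others has a mean absolute error of 0.6 kcal/mol; for 100% of the members it lies within two kcal/mol. For this reaction the estimate, the median of the other members, is 9.9 kcal/mol. This reaction's calculated barrier is 10.2 kcal/mol. Against the card's middle eight tenths this barrier lies inside the span. Estimate and calculation lie 0.3 kcal/mol apart, the estimate too low; on the mean the card errs by 0.6 kcal/mol, so this miss is the smaller. At the saddle point, eight of ten of the card's reactions show C7-C4 at 2.43 Å to 2.46 Å; estimate 2.45 Å, calculation 2.44 Å.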